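One bond forms and two bonds break in `C[CH2:8][C:7](=[O:5])[N-:6][N+:9](C)(C)C>>C[CH2:8][N:6]=[C:7]=[O:5].C[N:9](C)C`: C8-N6 forms, while C8-C7 and N6-N9 break. In the reactant, C8 is the methylene end of the ethyl group and is attached to C7, which also carries O5 and N6. N6 bears a formal negative charge; its neighbour N9 bears a formal positive charge and three methyl groups. In the products, C8 stands on N6, and N9 has departed with its three methyl groups as the neutral amine `CN(C)C`. The other product is `C[CH2:8][N:6]=[C:7]=[O:5]`, in which C7 is bound to two atoms, N6 and O5. C7-N6 rises to a double bond. As drawn, from left to right, this step is a Curtius-type rearrangement of an N-acyl aminimide, the carbon group passing from the acyl carbon to nitrogen as the tertiary amine leaves.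

Three questions remain open once the structures have been read. How high is the saddle point between reactant and products? Does one number describe that height, or does the number shift with the level of theory applied to the same geometries? And where do the products end up relative to the reactant?

An energy needs a convention. Unless something else is named, an energy here is an electronic energy at ωB97M-V/def2-TZVP on geometries from B3LYP-D3(BJ)/def2-SVP in the gas phase, and a barrier is counted from the reactant at its lowest located minimum. The calculation assigns the step a barrier of 36.4 kcal/mol in electronic energy above the reactant at its lowest located minimum at ωB97M-V/def2-TZVP//B3LYP-D3(BJ)/def2-SVP in the gas phase. That value belongs to one level of theory, and the structures can be kept while the level is exchanged. With the saddle point and the minima on both sides kept as optimised at B3LYP-D3(BJ)/def2-SVP, the barrier in electronic energy above the reactant at its lowest located minimum in the gas phase comes to 32.4 kcal/mol at B3LYP-D3(BJ)/def2-SVP, 29.6 kcal/mol at B3LYP-D3(BJ)/def2-TZVP, 38.0 kcal/mol at M06-2X/6-31G(d), 34.3 kcal/mol at PBE0-D3(BJ)/def2-TZVP and 36.4 kcal/mol at ωB97M-V/def2-TZVP. Each value can also be read as a shift from the level that supplied the geometries. Taking the levels in turn, set against B3LYP-D3(BJ)/def2-SVP, B3LYP-D3(BJ)/def2-TZVP//B3LYP-D3(BJ)/def2-SVP lowers the barrier, counted from the reactant at its lowest located minimum, by 2.8 kcal/mol, both in electronic energy in the gas phase. Next, set against B3LYP-D3(BJ)/def2-SVP, M06-2X/6-31G(d)//B3LYP-D3(BJ)/def2-SVP raises the barrier, counted from the reactant at its lowest located minimum, by 5.6 kcal/mol, both in electronic energy in the gas phase. Finally, set against B3LYP-D3(BJ)/def2-SVP, PBE0-D3(BJ)/def2-TZVP//B3LYP-D3(BJ)/def2-SVP raises the barrier, counted from the reactant at its lowest located minimum, by 1.9 kcal/mol, both in electronic energy in the gas phase.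

The remaining question concerns the end of the path. The step has a reaction energy in electronic energy between the minima at the two ends of the path at B3LYP-D3(BJ)/def2-SVP in the gas phase that comes to -26.9 kcal/mol. It also has a reaction energy in electronic energy between the minima at the two ends of the path at ωB97M-V/def2-TZVP//B3LYP-D3(BJ)/def2-SVP in the gas phase that comes to -22.0 kcal/mol.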